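Question: for the step `C=[CH:3][CH:6](N)/[C:5](O)=[CH:4]/C>>C=[CH:3][CH:4](C)/[C:5](O)=[CH:6]/N`, how high is the barrier, how long are the two partial bonds at the saddle point, and where on the path does that saddle point lie?

The forecaster could see the two drawn structures, the list of bonds that change, and the method and medium to be used. It could see no energy, no distance and no bond order of the calculation. The structures themselves say this. In `C=[CH:3][CH:6](N)/[C:5](O)=[CH:4]/C` the vinyl group is attached through C3 to C6, the carbon that also bears the amino group. C5 bears the hydroxy group and is drawn with a double bond to C4, which carries a methyl group. In `C=[CH:3][CH:4](C)/[C:5](O)=[CH:6]/N` the vinyl group stands on C4. C6-C3 breaks and C4-C3 forms. C6-C5 rises to a double bond, and C5-C4 drops to a single bond. The reacting atoms C3, C4, C5 and C6 form a ring of four atoms at the transition state.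

The forecaster reasoned that the vinyl group keeps its point of attachment and that C3 bridges C4 and C6. It argued that a shift of this kind gets no help from orbital symmetry, so the bonding at the saddle point should be weak and the cost high. The forecaster mistakenly thought that the amino group on C6, which is in fact a lone-pair donor, could take up electron density as C6-C3 stretches. It reasoned that the hydroxy group on C5 would feed the three-carbon unit, so some separation of charge should soften the barrier. That relief was expected to be limited, because the forecaster judged the vinyl carbon to be a poor anion. For the geometry, both partial bonds were expected to be long and close to equal. The forecaster thought that C4-C3 would be slightly the shorter of the two, since the amino group should loosen C6-C3. The forecaster judged the two ends of the path to be close in energy, so the saddle point should sit in the middle.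

Now the geometry of the optimised structures. The bond that has to go starts from a C6-C3 distance of 1.52 Å at the reactant end of the path. At the saddle point the structure has a C6-C3 distance of 1.75 Å at the transition state. For this bond, the forecast of 2.22 Å for C6-C3 came out 0.47 Å too long. The bond that has to come appears with a C4-C3 distance of 1.78 Å. The forecast of 2.15 Å for C4-C3 came out 0.37 Å too long. On the way to the other minimum this contact ends as a C4-C3 distance of 1.52 Å at the product end of the path.

The next question is how far the bonding has changed, and a convention is needed for it: the bond orders are of Wiberg's kind, in the IAO basis and the charges are IAO charges, at B3LYP-D3(BJ)/def2-SVP. The two bonds to C3 show up as C4-C3 with a bond order of 0.61 at the transition state and C6-C3 with a bond order of 0.62. Along the three-carbon unit the analysis finds C6-C5 with a bond order of 1.05 and C5-C4 with a bond order of 1.14. Counted as progress, the two forming and breaking bonds have made 49% of their change in bond order on average. On the place of the saddle point, the blind forecast that the transition state would be central holds: this is a central transition state.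

What remains is the energy. For all of it, what follows is electronic energy at ωB97M-V/def2-TZVP on geometries from B3LYP-D3(BJ)/def2-SVP in the gas phase wherever nothing else is named, with each barrier counted from the minimum at the reactant end of the path. Between its two ends the step has a reaction energy of -0.8 kcal/mol in electronic energy between the minima at the two ends of the path at ωB97M-V/def2-TZVP//B3LYP-D3(BJ)/def2-SVP in the gas phase. The geometry method itself yields a 75.2 kcal/mol barrier in electronic energy above the minimum at the reactant end of the path at B3LYP-D3(BJ)/def2-SVP in the gas phase. The answer to the first part of the question is a 75.1 kcal/mol barrier in electronic energy above the minimum at the reactant end of the path at ωB97M-V/def2-TZVP//B3LYP-D3(BJ)/def2-SVP in the gas phase. Against this value, the blind forecast of 42.0 kcal/mol for the barrier in electronic energy above the minimum at the reactant end of the path at ωB97M-V/def2-TZVP//B3LYP-D3(BJ)/def2-SVP in the gas phase came out 33.1 kcal/mol too low.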